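`C[Si:2](C)(C)[N:4]1CCC[C:6]1=[O:8]>>C[Si:2](C)(C)[O:8][C:6]1=[N:4]CCC1`

`C[Si:2](C)(C)[N:4]1CC[C@@H](C(=O)C(F)(F)F)[C:6]1=[O:8]>>C[Si:2](C)(C)[O:8][C:6]1=[N:4]CC[C@H]1C(=O)C(F)(F)F`

As drawn, from left to right, either reaction is a 1,3-shift of a silyl group from nitrogen to oxygen.

Both reactions start from the same core: a five-membered lactam ring with a trimethylsilyl group on the ring nitrogen, N4. Next to N4 in the ring stands the carbonyl carbon C6, with its oxygen O8. The three methyl groups stay on Si2 throughout, and the ring stays closed. The bond changes are the same in both reactions: the Si2-O8 bond forms and the Si2-N4 bond breaks. In the drawing, N4-C6 rises to a double bond and C6-O8 drops to a single bond.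

The hydrogen member is the plain lactam, with three methylene groups making up the rest of the ring. The trifluoroacetyl member carries one change: a trifluoroacetyl group replaces one hydrogen on the ring carbon bonded directly to C6. That ring carbon is next to a reacting atom and two bonds from both N4 and O8. It is drawn as a stereocentre on both sides of the arrow, and no bond to it forms or breaks.

The hydrogen member gives a five-membered cyclic imine with a trimethylsilyloxy group on C6. The trifluoroacetyl member gives the matching imine, with its ketone side chain in place on the carbon next to C6. Each product is an isomer of its reactant.

The zero of both barriers is the reactant at its lowest located minimum; gaps of 1.0 kcal/mol or less are left uncalled; every barrier below is an electronic energy in the gas phase; one set of geometries, from B3LYP-D3(BJ)/def2-SVP, serves both levels.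

For the hydrogen member the barrier at B3LYP/def2-SVP is 26.3 kcal/mol, for the trifluoroacetyl member it is 28.1 kcal/mol, a gap of 1.8 kcal/mol with the hydrogen member as the lower.

At B3LYP-D3(BJ)/def2-SVP, the hydrogen member has a barrier of 27.6 kcal/mol and the trifluoroacetyl member one of 29.2 kcal/mol: the two lie 1.6 kcal/mol apart, and the hydrogen member has the lower barrier.

Going from B3LYP/def2-SVP to B3LYP-D3(BJ)/def2-SVP, the barrier of the hydrogen member moves by +1.3 kcal/mol, that of the trifluoroacetyl member by +1.1 kcal/mol; the gap between the two, counted as the trifluoroacetyl member's barrier less the hydrogen member's, changes from +1.8 kcal/mol to +1.6 kcal/mol, by 0.2 kcal/mol.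

Across 244 counted pairs of 171 reactions in this class, barriers move by 1.0 kcal/mol in the median, gaps by 0.2 kcal/mol, each taken without its sign; in eight of ten pairs the gap moves by 0.5 kcal/mol at most; 166 of the pairs have a gap that is called at B3LYP/def2-SVP: at B3LYP-D3(BJ)/def2-SVP the order is kept in 157 of these, turned round in none and too close to call in 9; the count holds this pair too.

Where a further pair of the class comes in, carry the gap over from B3LYP/def2-SVP to B3LYP-D3(BJ)/def2-SVP unchanged and allow 0.5 kcal/mol, which covers eight cases of ten; the barriers themselves move at least twice as far: 1.0 kcal/mol in the median against 0.2 kcal/mol; what is counted is how the change of level carries through a pair, not the error of either level.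

Here the gap moves by 0.2 kcal/mol and so lies within the 0.5 kcal/mol that eight of ten keep; and the order stands: the lower barrier is the hydrogen member's at B3LYP/def2-SVP and at B3LYP-D3(BJ)/def2-SVP.

How often such an estimate holds was counted on some computed cases of the class; for further cases it may hold less often.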